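`C/[N+:1]([CH2-:2])=[CH:9]/C.Br[C:6]#[CH:5]`

A student asks: when the group on C6 of this alkyne changes, what happens to the barrier of the ring closure, and what else changes along with it?

Let us begin with the bonds, reading them from one member, the bromo one, `C/[N+:1]([CH2-:2])=[CH:9]/C.Br[C:6]#[CH:5]>>C[N:1]1[CH2:2][CH:5]=[C:6](Br)[C@H:9]1C`. C9-C6 forms and C2-C5 forms: those are the two new bonds. C9-N1 drops to a single bond. C6-C5 stands triple in `[CH:5]#[C:6]Br` and double in `C[C@@H:9]1[C:6](Br)=[CH:5][CH2:2][N:1]1C`. No bond breaks as drawn. Follow the atoms round and you meet N1, C2, C5, C6 and C9, and at the transition state these reacting atoms form a ring of five atoms, in every member of the series.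

The molecule that brings N1 is `[CH2-:2]/[N+:1](C)=[CH:9]\C`, and it is the same in all six members. N1 carries a methyl group and is drawn with a plus sign. C2 is a methylene end drawn with a minus sign. C9 carries a methyl group and a hydrogen and is double-bonded to N1. The other molecule supplies C5 and C6. C5 carries a hydrogen, and C6 carries the group that varies. That group sits directly on a reacting atom, the one that meets C9, and it stays on C6 in the product, as in `CSC1=CCN(C)[C@H]1C`.

You can sort the six by the atom that ties the group to C6, and three pairs appear. In `[CH:5]#[C:6]Br`, the bromo member, and `[CH:5]#[C:6]Cl`, the chloro member, a halogen sits on C6. In `[CH:5]#[C:6]SC`, the methylthio member, sulfur sits on C6, and in `[CH:5]#[C:6]OCC`, the ethoxy member, oxygen does. In `[CH:5]#[C:6]COC`, the methoxymethyl member, and `[CH:5]#[C:6]C1CC1`, the cyclopropyl member, a carbon sits on C6. The methoxymethyl group has its oxygen one carbon away from C6, and the cyclopropyl group is a ring of three carbons.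

The drawings leave several questions open. How high is each barrier? Does the reaction energy change along with it? Do the two distances at the transition state? Does the charge on C6? We take these one at a time.

Start with the climb itself. For the energies, what follows is electronic energy at ωB97M-V/def2-TZVP on geometries from B3LYP-D3(BJ)/def2-SVP in the gas phase, with each barrier counted from the separated molecules, wherever nothing else is named. In the calculation, the lowest barrier in electronic energy above the separated molecules at ωB97M-V/def2-TZVP//B3LYP-D3(BJ)/def2-SVP in the gas phase in the series is -2.8 kcal/mol, for the methylthio member. The computed series also tells us that the highest barrier in electronic energy above the separated molecules at ωB97M-V/def2-TZVP//B3LYP-D3(BJ)/def2-SVP in the gas phase in the series is 2.9 kcal/mol, for the cyclopropyl member. Those two values mark a range of 5.7 kcal/mol between the lowest and the highest value of the barrier in electronic energy above the separated molecules at ωB97M-V/def2-TZVP//B3LYP-D3(BJ)/def2-SVP in the gas phase in the series. Among the remaining four, one computed value is a -0.4 kcal/mol barrier in electronic energy above the separated molecules at ωB97M-V/def2-TZVP//B3LYP-D3(BJ)/def2-SVP in the gas phase for the bromo member. Another is a -0.5 kcal/mol barrier in electronic energy above the separated molecules at ωB97M-V/def2-TZVP//B3LYP-D3(BJ)/def2-SVP in the gas phase for the methoxymethyl member. For the remaining pair, the barrier in electronic energy above the separated molecules at ωB97M-V/def2-TZVP//B3LYP-D3(BJ)/def2-SVP in the gas phase for the ethoxy member, 1.3 kcal/mol, and that for the chloro member, 0.5 kcal/mol, are about the same.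

Next look at the whole closure, from the two molecules to the ring. The calculation lines the members up in rising order of the reaction energy in electronic energy between the separate, relaxed molecules of the two sides at ωB97M-V/def2-TZVP//B3LYP-D3(BJ)/def2-SVP in the gas phase: the ethoxy member, -96.1 kcal/mol; the chloro member, -93.7 kcal/mol, and the bromo member, -93.1 kcal/mol, about the same; the methylthio member, -87.9 kcal/mol; the methoxymethyl member, -86.1 kcal/mol; the cyclopropyl member, -84.8 kcal/mol. Does the reaction energy go along with the barrier here?

Among the six members, in six of the eleven pairs that differ in both, the lower barrier in electronic energy above the separated molecules at ωB97M-V/def2-TZVP//B3LYP-D3(BJ)/def2-SVP in the gas phase goes with the lower reaction energy between the separate, relaxed molecules of the two sides, in the other five with the higher: the two do not go one way together.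

Now the transition state itself. One convention serves for what comes next: charges are IAO charges and bond orders are Wiberg bond orders in the IAO basis, at B3LYP-D3(BJ)/def2-SVP. How far has the closure come at that point? The optimised structures tell us that the transition state is early in all six members.

Each member has two distances to read there, C9-C6 and C2-C5, the two bonds being made. Which of the two is the shorter in each member? Let us go through the three pairs in the order we sorted them. In the bromo and chloro pair, C2-C5 at the transition state of the bromo member, 2.71 Å, is longer than C9-C6, 2.53 Å, and C2-C5 at the transition state of the chloro member, 2.69 Å, is longer than C9-C6, 2.49 Å. Looking at progress, C9-C6 and C2-C5 are about equally far along at the transition state of the bromo member, and at the transition state of the chloro member, C9-C6 and C2-C5 are about equally far along. In the sulfur and oxygen pair, C9-C6 at the transition state of the methylthio member, 2.61 Å, is longer than C2-C5, 2.45 Å, and C9-C6 at the transition state of the ethoxy member, 2.38 Å, is shorter than C2-C5, 2.73 Å. For the second of these, C9-C6 and C2-C5 are about equally far along at the transition state of the ethoxy member. In the pair with carbon on C6, C2-C5 at the transition state of the methoxymethyl member, 2.47 Å, is shorter than C9-C6, 2.52 Å, and C9-C6 at the transition state of the cyclopropyl member, 2.49 Å, and C2-C5, 2.47 Å, are about the same. Here too we can read the progress: at the transition state of the methoxymethyl member, C2-C5 and C9-C6 are about equally far along, and C2-C5 and C9-C6 are about equally far along at the transition state of the cyclopropyl member. Does the C2-C5 distance at the transition state go along with the barrier?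

Among the six members, in four of the seven pairs that differ in both, the lower barrier in electronic energy above the separated molecules at ωB97M-V/def2-TZVP//B3LYP-D3(BJ)/def2-SVP in the gas phase goes with the shorter C2-C5 distance at the transition state, in the other three with the longer: the two do not go one way together; in four further pairs the barrier differs though that distance does not.

Now the charge on C6, the atom that holds the group. The calculation has C6 with a charge of -0.21 e at the transition state of the bromo member and C6 with a charge of -0.14 e at the transition state of the chloro member. Beside them stand C6 with a charge of -0.26 e at the transition state of the methylthio member and C6 with a charge of 0.11 e at the transition state of the ethoxy member. Then come C6 with a charge of -0.10 e at the transition state of the methoxymethyl member and C6 with a charge of -0.08 e at the transition state of the cyclopropyl member. Does the charge on C6 at the transition state go along with the barrier?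

Among the six members, in nine of the ten pairs that differ in both, the lower barrier in electronic energy above the separated molecules at ωB97M-V/def2-TZVP//B3LYP-D3(BJ)/def2-SVP in the gas phase goes with the more negative charge on C6 at the transition state, in the other one with the more positive; in one further pair the barrier differs though that charge does not.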